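`N[CH-:1][N+:3](O)=[CH2:5].[CH4:9]`

Three bonds have to be dealt with in this step. C1-C9 forms, C5-H9 forms, and C9-H9 breaks. The whole change reads `N[CH-:1][N+:3](O)=[CH2:5].[CH4:9]>>N[CH:1]([N:3](O)[CH3:5])[CH3:9]`.

The first partner is `N[CH-:1][N+:3](O)=[CH2:5]`. Its carbon C1 is drawn with a negative formal charge and carries an amino group. Its nitrogen N3 is drawn with a positive formal charge and carries a hydroxyl group. The methylene carbon C5 is drawn with a double bond to N3. So the three atoms C1, N3 and C5 make a chain whose two ends are the reacting carbons.

The second partner is methane, `[CH4:9]`. It has to give up one hydrogen, H9, and the methyl carbon C9 that remains has to find a new neighbour. In the product `N[CH:1]([N:3](O)[CH3:5])[CH3:9]` the former H9 sits on C5, which has become a methyl group on N3, and C9 sits on C1.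

Several things are open. Where does each atom stand at a point near the start of the stretch in which the bonds change? Does H9 leave C9 as it arrives at C5, or do these two events fall apart? How high is the barrier, and where on the path does it come? What does the molecule look like at the product end?

Some conventions are needed for these questions: the charges are IAO charges and the bond orders are of Wiberg's kind, in the IAO basis. For the energies, what follows is electronic energy at B3LYP-D3(BJ)/def2-SVP in the gas phase wherever nothing else is named, with each barrier counted from the complex of the two partners.

The place to look is the hydrogen H9 between its two carbons, and the distance from C9 to C1. In the calculation, at 26% of the stretch of the path in which the bonds change the electronic energy at B3LYP-D3(BJ)/def2-SVP in the gas phase is 24.0 kcal/mol above the complex of the two partners, with C1-C9 at 2.63 Å (bond order 0.09), C5-H9 at 1.69 Å (0.19), C9-H9 at 1.16 Å (0.78).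

Next comes the question of the hydrogen's two bonds. H9 is held by C9 in the reactant and by C5 in the product. How do the two changes relate? The computed bond orders say that along the path C5-H9 and C9-H9 change together.

Where is the top of the path? As computed, the transition state comes at 34% of the stretch of the path in which the bonds change.

How high is that top? The path itself has a barrier of 30.6 kcal/mol in electronic energy above the complex of the two partners at B3LYP-D3(BJ)/def2-SVP in the gas phase. A single-point energy on the same geometries yields a barrier of 31.4 kcal/mol in electronic energy above the complex of the two partners at ωB97M-V/def2-TZVP//B3LYP-D3(BJ)/def2-SVP in the gas phase.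

What remains is the product end. There the thing to look at is the carbon-carbon contact between the methyl carbon and the carbon that bears the amino group, along with the hydrogen on its new carbon. The calculation finds that at 99% of the stretch of the path in which the bonds change the electronic energy at B3LYP-D3(BJ)/def2-SVP in the gas phase is 15.8 kcal/mol below the complex of the two partners, with C1-C9 at 1.91 Å (bond order 0.84), C5-H9 at 1.10 Å (0.94), C9-H9 at 2.42 Å (0.01).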